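What happens to the bonds in the step `C[C:8](C)=[S+:6][O-:1].C[C:5]#[C:9]C(F)(F)F>>C[C:8]1(C)[S:6][O:1][C:5](C)=[C:9]1C(F)(F)F`, and how high is its barrier?

The ring of reacting atoms at the saddle point has five members: C8, S6 and O1 from the sulfine `C[C:8](C)=[S+:6][O-:1]`, and C5 and C9 from the alkyne `C[C:5]#[C:9]C(F)(F)F`. The sulfine brings a chain of three atoms. C8 carries two methyl groups and is doubly bonded to S6, S6 bears the formal positive charge, and O1, bonded only to S6, bears the formal negative charge. The alkyne brings two atoms joined by a triple bond: C5 carries a methyl group and C9 carries the trifluoromethyl group. The chain has C8 and O1 as its two ends, and the triple bond offers one carbon to each. The alkyne has two different ends, so two pairings can be drawn; the product `C[C:5]1=[C:9](C(F)(F)F)[C:8](C)(C)[S:6][O:1]1` has the pairing of C8 with C9 and of O1 with C5.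

Two new bonds result: C8-C9 forms between the carbon bearing the two methyl groups and the carbon bearing the trifluoromethyl group, and O1-C5 forms between the oxygen and the carbon bearing the methyl group. C8-S6 drops to a single bond, and C9-C5 drops to a double bond. Around the five-membered ring of the drawn product the atoms run S6, O1, C5, C9 and C8, with the one double bond between C5 and C9. C8 ends with four single bonds, to its two methyl carbons, to S6 and to C9. S6 ends with two single bonds, to C8 and to O1, and the drawn product bears no formal charges.

Energies are electronic, at B3LYP-D3(BJ)/def2-SVP; the barrier is counted from the complex of the two partners; each number in a solvent rests on single points at the gas-phase geometries and is set against the gas phase; 0.5 kcal/mol or less counts as about the same. The calculation finds for this step a barrier of 20.4 kcal/mol in the gas phase. In the conductor-like model acetonitrile raises the barrier by 0.8 kcal/mol and toluene raises it by 0.4 kcal/mol: the second counts as about the same as in the gas phase. In SMD acetonitrile raises the barrier by 0.5 kcal/mol and toluene raises it by 0.3 kcal/mol: both count as about the same as in the gas phase. For each solvent the two continuum models, the conductor-like one and SMD, give barriers within 0.5 kcal/mol of each other. The charges are IAO charges. The labelled atoms are C8, S6 and O1 of the sulfine and C5 and C9 of the alkyne: C8-C9 and O1-C5 form, C8-S6 drops to a single bond and C9-C5 drops to a double bond. Signs aside, the labelled atoms bear 0.29 e less charge at the transition state than at the reactant end of the path. Of every 100 steps computed alike whose labelled atoms bear over 0.10 e less charge, signs aside, at the transition state, acetonitrile in the conductor-like model lowers the barrier in 31, leaves it about the same in 36 and raises it in 33: this step is one of the 33 with the higher barrier; in SMD acetonitrile leaves this step's barrier about the same.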